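`Fc1c(F)c(F)c([N:7]=[N+:6]=[N-:2])c(F)c1F.C[C:3]([N+](=O)[O-])=[CH2:5]>>C[C@@:3]1([N+](=O)[O-])[N:7](c2c(F)c(F)c(F)c(F)c2F)[N:6]=[N:2][CH2:5]1`

`C[N:7]=[N+:6]=[N-:2].C[C:3]([N+](=O)[O-])=[CH2:5]>>C[N:7]1[N:6]=[N:2][CH2:5][C@:3]1(C)[N+](=O)[O-]`

The two reactions drawn here belong to one class: read from left to right, each is a 1,3-dipolar cycloaddition of an azide to an alkene.

One thing changes between the two drawings: the group on N7. In the pentafluorophenyl member it is a benzene ring with five fluorines, joined to N7 through the one ring carbon that has no fluorine; in the methyl member it is a single methyl group. Everything else is shared. Each azide is a chain of three nitrogens, N7, N6 and N2, drawn with a positive charge on the middle atom N6 and a negative charge on the end atom N2. The alkene partner is the same molecule in both: C3 carries a methyl group and a nitro group and is double-bonded to C5, a methylene end. Watch out: the methyl on C3 belongs to the alkene in both members, and it is a separate group from the one on N7 that varies.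

Two bonds form, N7-C3 and N2-C5, one at each end of the azide chain. No bond breaks outright. C3-C5 drops to a single bond, and N7-N6 drops to a single bond. The varied group sits directly on N7, an atom that gains a bond, and it stays there through the reaction. Each product is a five-membered ring of N7, N6, N2, C5 and C3, with a double bond between N6 and N2 and the azide's two formal charges gone. In that ring, C3 has four substituents: its methyl group, its nitro group, N7 and C5.

A barrier means, for both members, the height above the separated molecules; one set of geometries, from the gas phase, serves both media; all barriers here are electronic energies from one level, B3LYP-D3(BJ)/def2-SVP; a gap is called only where it is larger than 1.0 kcal/mol. In the gas phase the calculation gives 8.3 kcal/mol for the pentafluorophenyl member and 10.3 kcal/mol for the methyl member, a gap of 2.0 kcal/mol with the pentafluorophenyl member as the lower. For the pentafluorophenyl member the barrier in a conductor-like polarizable continuum model of acetonitrile is 10.4 kcal/mol, for the methyl member it is 12.6 kcal/mol: the pentafluorophenyl member has the lower barrier, by 2.2 kcal/mol. The barriers move by +2.1 kcal/mol for the pentafluorophenyl member and by +2.3 kcal/mol for the methyl member between the gas phase and the conductor-like model of acetonitrile; the methyl member's barrier less the pentafluorophenyl member's makes a gap of +2.0 kcal/mol before the change and of +2.2 kcal/mol after, a move of 0.2 kcal/mol. For the 490 pairs counted in this class, which 505 reactions make up, 1.4 kcal/mol is the median size of a barrier's move and 0.5 kcal/mol that of a gap's; eight of ten gaps move by 1.1 kcal/mol or less; where the gap is called in the gas phase, in 278 pairs, the order holds in the conductor-like model of acetonitrile in 228, turns in none and is too close to call in 50; this pair is one of those counted. As for a further pair of this class, the gap in the gas phase stands for the gap in the conductor-like model of acetonitrile, give or take 1.1 kcal/mol in eight cases of ten; the barriers themselves move at least twice as far: 1.4 kcal/mol in the median against 0.5 kcal/mol; these numbers leave aside how near the continuum model comes to the truth. For this pair the gap's move is 0.2 kcal/mol: within the 1.1 kcal/mol that covers eight cases of ten; the pair's order holds: the pentafluorophenyl member has the lower barrier in the gas phase and in the conductor-like model of acetonitrile.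

How often such an estimate holds was counted on some computed cases of the class; for further cases it may hold less often.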